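Before trusting any barrier, look at what is drawn. The diene `COC(=O)[C:3]1=[CH:9][CH:8]=[CH:7]C1` is a five-membered carbon ring with two double bonds, C3-C9 and C8-C7, joined through the single bond C8-C9. C3 bears the methyl ester group and sits next to the ring methylene; C7, on the other side of that methylene, bears only hydrogen. The partner is `C[CH:1]=[O:6]`, an aldehyde whose carbonyl carbon C1 bears a methyl group and a hydrogen and whose oxygen is O6.

What has to change to reach `COC(=O)[C@:3]12C[C@H:7]([CH:8]=[CH:9]1)[C@H:1](C)[O:6]2`? C7-C1 forms and C3-O6 forms, two new bonds in the same step. C7-C8 drops to a single bond, C9-C3 drops to a single bond, C1-O6 drops to a single bond, and C8-C9 rises to a double bond. So the oxygen ends up on the ester-bearing carbon, and the methyl-bearing carbon on the unsubstituted end of the diene. At the saddle point the reacting atoms form a ring of six atoms, and the approach is endo.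

How high is that saddle point, and does the product pay back what was spent? A number means nothing until its convention is fixed: what follows is electronic energy at B3LYP-D3(BJ)/def2-SVP in the gas phase wherever nothing else is named, with each barrier counted from the separated molecules. The saddle point and the minima on both sides were optimised at that level, and every other level named below is a single point on those structures.

With its own geometries, the calculation finds a barrier of 21.0 kcal/mol in electronic energy above the separated molecules at B3LYP-D3(BJ)/def2-SVP in the gas phase. For the balance of the two sides it returns a reaction energy in electronic energy between the separate, relaxed molecules of the two sides at B3LYP-D3(BJ)/def2-SVP in the gas phase that comes to -2.1 kcal/mol.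

What does another level say of the same structures? Begin with the level nearest in name, for which the result is a barrier of 27.3 kcal/mol in electronic energy above the separated molecules at B3LYP/6-31G(d)//B3LYP-D3(BJ)/def2-SVP in the gas phase. As a difference, going from B3LYP-D3(BJ)/def2-SVP to B3LYP/6-31G(d)//B3LYP-D3(BJ)/def2-SVP, in electronic energy in the gas phase, raises the barrier, counted from the separated molecules, by 6.3 kcal/mol. Its answer for the two sides is a reaction energy in electronic energy between the separate, relaxed molecules of the two sides at B3LYP/6-31G(d)//B3LYP-D3(BJ)/def2-SVP in the gas phase that comes to 4.2 kcal/mol.

Next come the two levels whose names begin alike. One of them yields a barrier of 24.0 kcal/mol in electronic energy above the separated molecules at M06-2X/6-311+G(d,p)//B3LYP-D3(BJ)/def2-SVP in the gas phase, and going from B3LYP-D3(BJ)/def2-SVP to M06-2X/6-311+G(d,p)//B3LYP-D3(BJ)/def2-SVP, in electronic energy in the gas phase, raises the barrier, counted from the separated molecules, by 3.0 kcal/mol. The other yields a barrier of 25.3 kcal/mol in electronic energy above the separated molecules at M06-2X/def2-TZVP//B3LYP-D3(BJ)/def2-SVP in the gas phase, and going from B3LYP-D3(BJ)/def2-SVP to M06-2X/def2-TZVP//B3LYP-D3(BJ)/def2-SVP, in electronic energy in the gas phase, raises the barrier, counted from the separated molecules, by 4.2 kcal/mol.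

What remains are two range-separated levels. For one, going from B3LYP-D3(BJ)/def2-SVP to ωB97X-D/6-311+G(d,p)//B3LYP-D3(BJ)/def2-SVP, in electronic energy in the gas phase, raises the barrier, counted from the separated molecules, by 4.3 kcal/mol. For the other, going from B3LYP-D3(BJ)/def2-SVP to ωB97M-V/def2-TZVP//B3LYP-D3(BJ)/def2-SVP, in electronic energy in the gas phase, raises the barrier, counted from the separated molecules, by 3.0 kcal/mol.

And the reaction energy, which had opposite signs in the two answers above? The single points bring a reaction energy in electronic energy between the separate, relaxed molecules of the two sides at M06-2X/6-311+G(d,p)//B3LYP-D3(BJ)/def2-SVP in the gas phase that comes to -5.6 kcal/mol and a reaction energy in electronic energy between the separate, relaxed molecules of the two sides at M06-2X/def2-TZVP//B3LYP-D3(BJ)/def2-SVP in the gas phase that comes to -4.6 kcal/mol. The remaining pair brings a reaction energy in electronic energy between the separate, relaxed molecules of the two sides at ωB97X-D/6-311+G(d,p)//B3LYP-D3(BJ)/def2-SVP in the gas phase that comes to -3.2 kcal/mol and a reaction energy in electronic energy between the separate, relaxed molecules of the two sides at ωB97M-V/def2-TZVP//B3LYP-D3(BJ)/def2-SVP in the gas phase that comes to -6.2 kcal/mol.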